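`C[C:2]#[N+:8][O-:3].COc1ccc(C[C:9]#[CH:1])cc1`

What becomes of these two molecules in this step, and how is its reaction energy to be read?

The ring to look at holds five atoms, C2, N8 and O3 from one molecule and C9 and C1 from the other, and the step as drawn is `C[C:2]#[N+:8][O-:3].COc1ccc(C[C:9]#[CH:1])cc1>>COc1ccc(C[c:9]2[c:2](C)[n:8][o:3][cH:1]2)cc1`.

As drawn, from left to right, this step is a 1,3-dipolar cycloaddition of a nitrile oxide to an alkyne.

Two molecules stand on the left. The first, `C[C:2]#[N+:8][O-:3]`, is the nitrile oxide: C2 bears a methyl group and is triple-bonded to N8, which carries a formal positive charge, while O3, bonded to N8, carries a formal negative charge. The second, `[CH:1]#[C:9]Cc1ccc(OC)cc1`, is a terminal alkyne: C1 bears a hydrogen, and C9 bears a methylene group that leads to a benzene ring with a methoxy group in the para position.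

One molecule stands on the right, `COc1ccc(C[c:9]2[cH:1][o:3][n:8][c:2]2C)cc1`, an isoxazole, and its ring is the one we began with. Neither N8 nor O3 bears a formal charge there. Two bonds are new: C2-C9 forms between the carbon with the methyl group and the alkyne carbon with the methylene group, and O3-C1 forms between the oxygen and the alkyne carbon with the hydrogen. Of the bonds drawn on the left, none is gone altogether. In a Kekulé drawing of the isoxazole, C2-N8 drops to a double bond, and C9-C1 drops to a double bond as well.

The two reaction energies told here are taken between the separate, relaxed molecules of the two sides, as the product side's energy less the reactant side's; throughout this class two molecules become one; energies, geometries and harmonic frequencies alike come from B3LYP-D3(BJ)/def2-SVP, gas phase.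

The correction of this step is +5.1 kcal/mol: its reaction energy is -81.1 kcal/mol in electronic energy and -76.0 kcal/mol with zero-point energy.

Zero-point energy is what vibrations hold even at absolute zero; two molecules end as one, so free motion has turned into further vibrations, and the product side holds more zero-point energy.

For the 22,029 computed steps of whatever class in which two molecules become one, the largest with 28 non-hydrogen atoms, the median of the corrections is +4.5 kcal/mol and four in five fall between +3.4 kcal/mol and +5.6 kcal/mol; where no class is known, add 4.5 kcal/mol to the electronic reaction energy and keep a margin of 1.1 kcal/mol. That count is mostly of cycloadditions, though, and a whole class of any kind can lie outside its margin.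

Among 231 counted steps of this class the median correction is +4.7 kcal/mol; +3.9 kcal/mol to +5.1 kcal/mol holds four in five; the step told here stands at the upper end of that range.

Knowing the class sharpens the estimate: add 4.7 kcal/mol to the electronic reaction energy of a further step to reach the one with zero-point energy, margin 0.8 kcal/mol, that range's farthest reach from its median; such a margin covers the correction alone and says nothing of how accurate either reaction energy is.

This step by the coarser rule: -76.6 kcal/mol, against -76.0 kcal/mol from the calculation, a gap of 0.6 kcal/mol, inside that rule's margin of 1.1 kcal/mol.

With the class known, -81.1 kcal/mol plus 4.7 kcal/mol comes to -76.4 kcal/mol, which leaves 0.4 kcal/mol to the computed -76.0 kcal/mol, inside the class's margin of 0.8 kcal/mol; of the two the class's rule lands nearer.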